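Look at the groups on the reacting atoms in this reaction: `CC(C)OC[C@@:6]1([O:1]C)[N:9]=[N:3]1>>CC(C)OC[C:6][O:1]C.[N:9]#[N:3]`. The step drawn here, read from left to right, is a loss of dinitrogen from a diazirine to a carbene.

What sits on C6? Two groups stand outside the ring. One is a methoxy group, attached through O1, and the methyl carbon is the other neighbour of that oxygen. The other is a methylene carbon, which carries an ether oxygen, and that oxygen in turn carries an isopropyl group. C6 therefore has four neighbours in all: O1, the methylene carbon, N9 and N3.

And what sits on the nitrogens? N9 and N3 carry no substituent of any kind. Each is bonded to C6 and to the other nitrogen, and the drawing has a double bond between them. The ring of the reactant has three members, one carbon and two nitrogens. No atom carries a formal charge in the drawing, on either side of the arrow.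

Which bonds change? C6-N9 breaks and C6-N3 breaks, so two bonds break and none forms. The methoxy group and the side chain with its isopropyl end are drawn on C6 on both sides of the arrow.

What is new on the right? The two nitrogens stand as a molecule of their own, `[N:9]#[N:3]`, with a triple bond between N9 and N3. In the other product, `CC(C)OC[C:6][O:1]C`, the ring is gone, and C6 bears two groups, the methoxy group and the methylene side chain, and no nitrogen.

B3LYP-D3(BJ)/def2-SVP, gas phase, for energies, geometries and harmonic frequencies alike; in this class one molecule passes through the saddle point, and both barriers count from the reactant at its lowest located minimum. Zero-point energy is what a molecule's vibrations keep at absolute zero; a barrier takes in its change from starting point to saddle point. In electronic energy 25.3 kcal/mol, with zero-point energy 23.3 kcal/mol: this reaction's correction comes to -2.0 kcal/mol. Over 53 counted reactions of the class: a median of -2.0 kcal/mol, -2.4 kcal/mol to -1.7 kcal/mol for four in five. Taking 2.0 kcal/mol off the electronic barrier of each of these reactions gave the one with zero-point energy to within 0.4 kcal/mol in at least four cases in five: the margin to keep. Here: 25.3 kcal/mol less 2.0 kcal/mol leaves 23.3 kcal/mol, against 23.3 kcal/mol computed: 0.0 kcal/mol apart, inside the margin.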